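`CS/[CH:1]=[CH:9]/[CH:2]=[CH2:7].O=C1C[C:5](=[CH2:8])C(=O)O1`

On the partner side nothing varies. Every member uses `[CH2:8]=[C:5]1CC(=O)OC1=O`, a five-membered ring anhydride with a methylene group hanging off the ring. The reacting carbon C5 is the ring carbon that holds this methylene. It has a ring carbonyl carbon on one side and a ring methylene on the other, while C8 is the bare methylene end.

The diene is the part that varies. Its far end, C7, is a bare methylene, and C2 and C9 in the middle each carry one hydrogen. At the other end, C1 holds one hydrogen and the group that changes, which therefore sits directly on a reacting atom. The four dienes are `[CH2:7]=[CH:2]/[CH:9]=[CH:1]/SC` with a methylthio group, `[CH2:7]=[CH:2]/[CH:9]=[CH:1]/Br` with a bromine, `[CH2:7]=[CH:2]/[CH:9]=[CH:1]/F` with a fluorine and `[CH2:7]=[CH:2]/[CH:9]=[CH:1]/C` with a methyl group. By the atom bonded to C1 they fall into three sets: sulfur in the methylthio member, a halogen in the bromo and fluoro members, and carbon in the methyl member.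

The bond changes are the same in all four, as the methylthio member shows: `CS/[CH:1]=[CH:9]/[CH:2]=[CH2:7].O=C1C[C:5](=[CH2:8])C(=O)O1>>CS[C@@H:1]1[CH:9]=[CH:2][CH2:7][C@:5]2(CC(=O)OC2=O)[CH2:8]1`. C7-C5 and C1-C8 form, C2-C9 rises to a double bond, and C7-C2, C9-C1 and C5-C8 each drop to a single bond. The reacting atoms form a ring of six atoms at the transition state. The product, `CS[C@@H:1]1[CH:9]=[CH:2][CH2:7][C@:5]2(CC(=O)OC2=O)[CH2:8]1`, has a new carbon ring that shares C5 with the anhydride ring.

What should the group on C1 do to the barrier? The forecaster reasoned that the partner was strongly electron-poor and that the barrier would depend mainly on how electron-rich the diene was. The forecaster expected that the lone pair on sulfur would feed the diene best and that the methylthio member would have the lowest barrier. The forecaster expected that the methyl member would come next, since methyl would donate more weakly but would pull nothing away. The forecaster thought that both halogens would draw electron density out of the diene and make it less reactive toward such a partner. The forecaster judged that bromine would pull less than fluorine and would be the softer, more polarizable atom, so the bromo member should sit below the fluoro member and fluoro should give the highest barrier.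

Energies come in now, and the level is ωB97M-V/def2-TZVP//B3LYP-D3(BJ)/def2-SVP in the gas phase and the energies are given in electronic energy, unless something else is named; a barrier is counted from the separated molecules.

Next, the four barriers. The blind forecast that the barriers would rise in the order the methylthio member, the methyl member, the bromo member and the fluoro member stays open: the calculation does not settle it: in rising order of the barrier in electronic energy above the separated molecules at ωB97M-V/def2-TZVP//B3LYP-D3(BJ)/def2-SVP in the gas phase: the methyl member, 16.3 kcal/mol, and the methylthio member, 16.5 kcal/mol, and the fluoro member, 16.8 kcal/mol, and the bromo member, 17.2 kcal/mol, about the same. Across the four, the calculation finds a range of 0.9 kcal/mol between the lowest and the highest value of the barrier in electronic energy above the separated molecules at ωB97M-V/def2-TZVP//B3LYP-D3(BJ)/def2-SVP in the gas phase in the series.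

What does the reaction energy do from member to member? In rising order of the reaction energy in electronic energy between the separate, relaxed molecules of the two sides at ωB97M-V/def2-TZVP//B3LYP-D3(BJ)/def2-SVP in the gas phase: the fluoro member, -49.3 kcal/mol, and the bromo member, -49.0 kcal/mol, about the same; the methylthio member, -46.1 kcal/mol; the methyl member, -45.0 kcal/mol.

The last questions concern the bonds themselves. Where a bond order enters below, the bond orders are of Wiberg's kind, in the IAO basis, at B3LYP-D3(BJ)/def2-SVP. On the position along the path, the transition state is early in all four members. On average the two forming bonds stand at 37% of their change in bond order at the transition state of the methylthio member, and on average the two forming bonds stand at 35% of their change in bond order at the transition state of the bromo member. For the other two, on average the two forming bonds stand at 35% of their change in bond order at the transition state of the fluoro member, and on average the two forming bonds stand at 36% of their change in bond order at the transition state of the methyl member.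

The distances give the same structures in ångström. With sulfur on C1, C7-C5 at the transition state of the methylthio member, 2.34 Å, is longer than C1-C8, 2.13 Å. Moving to bromine on C1, C1-C8 at the transition state of the bromo member, 2.12 Å, is shorter than C7-C5, 2.41 Å. With fluorine there, C1-C8 at the transition state of the fluoro member, 2.09 Å, is shorter than C7-C5, 2.45 Å, and at the transition state of the fluoro member, C7-C5 is less advanced than C1-C8. In the optimised structure with the methyl group, C7-C5 at the transition state of the methyl member, 2.43 Å, is longer than C1-C8, 2.10 Å, and at the transition state of the methyl member, C7-C5 is less advanced than C1-C8.

How evenly do the two new bonds change? The calculation assigns a synchronicity of 0.85 at the transition state of the methylthio member and a synchronicity of 0.80 at the transition state of the bromo member. Beside these stand a synchronicity of 0.77 at the transition state of the fluoro member and a synchronicity of 0.77 at the transition state of the methyl member.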